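`C[N+:5](=[CH2:7])[CH2-:6].C[C:3]#[C:4]C1CCC1`

Both reactions start from the same molecule, `C[N+:5](=[CH2:7])[CH2-:6]`, with a methyl group on N5 and the two carbons C7 and C6 on either side of it. In both, this molecule meets a carbon-carbon triple bond between C3 and C4, and C3 carries a methyl group. The cyclobutyl member is drawn in full as `C[N+:5](=[CH2:7])[CH2-:6].C[C:3]#[C:4]C1CCC1>>C[N:5]1[CH2:7][C:3](C)=[C:4](C2CCC2)[CH2:6]1`. Two bonds form, C7-C3 and C6-C4, and a five-membered ring closes through N5. Along the way C7-N5 drops to a single bond.

One thing differs: the group on C4. In one reaction it is cyclobutyl, a saturated ring of four carbons, as in `C[C:3]#[C:4]C1CCC1`. In the other it is pentafluorophenyl, a six-membered ring with five fluorine atoms, as in `C[C:3]#[C:4]c1c(F)c(F)c(F)c(F)c1F`. The group therefore stands directly on an atom that gains a bond, and C3, the other atom that gains one, lies a further atom away. Three questions are open. How high is the barrier with each group? Does the new bond at C4 respond to the change? And do the two new bonds still advance evenly?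

Unless something else is named, an energy here is an electronic energy at ωB97M-V/def2-TZVP on geometries from B3LYP-D3(BJ)/def2-SVP in the gas phase and a barrier is counted from the complex of the two partners. For the exchange of the group on C4, going from the pentafluorophenyl member to the cyclobutyl member raises the barrier in electronic energy above the complex of the two partners at ωB97M-V/def2-TZVP//B3LYP-D3(BJ)/def2-SVP in the gas phase by 2.5 kcal/mol, from 3.8 kcal/mol to 6.3 kcal/mol.

Now the transition states. By bond order is meant the Wiberg bond order in the IAO basis, at B3LYP-D3(BJ)/def2-SVP. The transition state is early in both members.

The group stands on C4. The next bond to ask about is C6-C4, the new bond at that carbon. The share of its change in bond order that C6-C4 has made at the transition state of the pentafluorophenyl member, 12%, is smaller than that at the transition state of the cyclobutyl member, 19%.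

What of C7-C3, at the carbon that bears the methyl group in both reactions, and of the two new bonds as a pair? The two members are about the same in the mean share of their change in bond order that the two forming bonds have made and the share of its change in bond order that C7-C3 has made, all at the transition state.

How evenly, then, do the two new bonds change within each member? C7-C3 and C6-C4 are about equally far along at the transition state of the cyclobutyl member. Across the pair of bonds in each structure, the synchronicity at the transition state of the cyclobutyl member, 0.98, is larger than that at the transition state of the pentafluorophenyl member, 0.76.

Where does the step end? The products are `C[C:3]1=[C:4](C2CCC2)[CH2:6][N:5](C)[CH2:7]1` and `C[C:3]1=[C:4](c2c(F)c(F)c(F)c(F)c2F)[CH2:6][N:5](C)[CH2:7]1`, and in each a double bond joins C3 and C4 inside the five-membered ring. Between these ends and the starting complexes, the reaction energy in electronic energy between the minima at the two ends of the path at ωB97M-V/def2-TZVP//B3LYP-D3(BJ)/def2-SVP in the gas phase for the pentafluorophenyl member, -81.5 kcal/mol, is lower than that for the cyclobutyl member, -79.7 kcal/mol.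

A second pair of barriers comes from the method that supplied the geometries. That method gives a barrier of 2.5 kcal/mol in electronic energy above the complex of the two partners at B3LYP-D3(BJ)/def2-SVP in the gas phase for the pentafluorophenyl member. For the other group it gives a barrier of 5.2 kcal/mol in electronic energy above the complex of the two partners at B3LYP-D3(BJ)/def2-SVP in the gas phase for the cyclobutyl member.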